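Let us begin with what the forecaster can see and what it cannot. It sees the structures, the list of bonds that change, the level and the medium. It sees no number from the calculation, and for a while we keep to the same board. Partner A is `[H][H]`, which bears Ha and Hb, and partner B is `C/[C:2](O)=[C:9](\C)[C:4](N)=[O:3]`, which bears C2, O3, C4 and C9.

Let us draw partner B across the board. C2 carries a hydroxyl group and a methyl group and has a double bond to C9. C9 carries the second methyl group and is joined to C4. C4 carries the amino group and has a double bond to O3. The two ends of this chain are C2 and O3, and partner A has to reach both of them: Hb goes to C2 and Ha goes to O3. In the product C2-Hb and O3-Ha are new bonds, and Ha-Hb is lost. Along the chain C2-C9 drops to a single bond, C4-C9 rises to a double bond and C4-O3 drops to a single bond. Two bonds form, one breaks, and C2, C9, C4, O3, Ha and Hb make a ring of six atoms at the transition state.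

The forecaster pictured Ha reaching O3 with protic character and Hb reaching C2 with hydridic character. It reasoned that the amino group and the hydroxyl group would push electron density toward O3. It argued that the hydroxyl group on C2 should slightly disfavour a hydride-like hydrogen there. The forecaster judged the barrier from these effects and from the large reorganisation of bonds. It expected Ha-Hb to be stretched but unbroken at the saddle point and O3-Ha to be partly formed. The forecaster expected a central transition state between reactant and product.

Now we write the calculation beside all this. The stationary point we want has a single imaginary frequency of 1530i cm-1, and along the path the bonds change in one stage.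

We look at the bond that has to break. Along the path we go from Ha-Hb measuring 0.77 Å at the reactant end of the path to Ha-Hb measuring 0.99 Å at the transition state. The forecast of 1.05 Å for Ha-Hb was 0.06 Å too long, which counts as a hit.

Next comes the new bond at the oxygen end of the ring. The optimised structure has O3-Ha measuring 1.27 Å. The forecast of 1.30 Å for O3-Ha was 0.03 Å too long, which counts as a hit.

That leaves the carbon end. On C2 we have C2-Hb measuring 1.67 Å, against C2-Hb measuring 1.11 Å at the product end of the path.

We can also ask how the motion at the saddle point is shared out among these three bonds. O3-Ha makes up 40% of the stretching of the three forming and breaking bonds in the imaginary mode, Ha-Hb makes up 38% of the stretching of the three forming and breaking bonds in the imaginary mode and C2-Hb makes up 22% of the stretching of the three forming and breaking bonds in the imaginary mode.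

Lengths are one measure, and we want a second one beside them. For that, by bond order is meant the Wiberg bond order in the IAO basis, by charge the IAO charge, at B3LYP-D3(BJ)/def2-SVP. The three bonds to hydrogen come out with an Ha-Hb bond order of 0.45 at the transition state, an O3-Ha bond order of 0.41 and a C2-Hb bond order of 0.32. Around the heavy atoms of the ring we read a C4-O3 bond order of 1.35, a C4-C9 bond order of 1.28 and a C2-C9 bond order of 1.32. Measured against both ends of the path, Ha-Hb has made 54% of its change in bond order, O3-Ha has made 54% of its change in bond order and C2-Hb has made 34% of its change in bond order. The three forming and breaking bonds have made 47% of their change in bond order on average. The blind forecast that the transition state would be central holds: the saddle point is central.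

The two hydrogens deserve a line of their own on the board. For the one headed to carbon, the calculation sets a charge of -0.05 e on Hb at the reactant end of the path beside a charge of -0.17 e on Hb at the transition state. For the one headed to oxygen, we write a charge of 0.03 e on Ha at the reactant end of the path beside a charge of 0.21 e on Ha at the transition state.

What about the frontier orbitals of the separate molecules? We write up the HOMO of partner A at -11.6 eV at B3LYP-D3(BJ)/def2-SVP and the LUMO of partner A at 1.9 eV at B3LYP-D3(BJ)/def2-SVP. Beside them go the HOMO of partner B at -6.0 eV at B3LYP-D3(BJ)/def2-SVP and the LUMO of partner B at -0.2 eV at B3LYP-D3(BJ)/def2-SVP. Reading across the pairs, the gap from the HOMO of partner B to the LUMO of partner A at B3LYP-D3(BJ)/def2-SVP, 7.9 eV, is smaller than the gap from the HOMO of partner A to the LUMO of partner B at B3LYP-D3(BJ)/def2-SVP, 11.4 eV.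

Now we come to the cost of all this reorganisation. Energies are given in electronic energy at ωB97M-V/def2-TZVP//B3LYP-D3(BJ)/def2-SVP in the gas phase, unless something else is named, and a barrier is counted from the separated molecules. We start with the price of bringing each molecule into its shape at the saddle point. The electronic distortion energy of partner B at B3LYP-D3(BJ)/def2-SVP in the gas phase, 43.8 kcal/mol, is larger than that of partner A, 13.7 kcal/mol. Bringing in the attraction between the two pieces closes the account: the 13.7 kcal/mol of electronic energy to distort partner A, the 43.8 kcal/mol of electronic energy to distort partner B and the electronic interaction energy of -5.0 kcal/mol between them add up to the barrier of 52.5 kcal/mol in electronic energy above the separated molecules at B3LYP-D3(BJ)/def2-SVP in the gas phase.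

One figure remains, the height of the climb itself. The calculation arrives at a barrier of 54.5 kcal/mol in electronic energy above the separated molecules at ωB97M-V/def2-TZVP//B3LYP-D3(BJ)/def2-SVP in the gas phase. The blind forecast of 45.0 kcal/mol for the barrier in electronic energy above the separated molecules at ωB97M-V/def2-TZVP//B3LYP-D3(BJ)/def2-SVP in the gas phase was 9.5 kcal/mol too low.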